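`F[B-:2](F)([CH2:7][CH:3]=[CH2:6])[N+:4](CC1OCCO1)=[CH2:1]`

Six atoms form the ring in which the bonds change here: C1, N4, B2, C7, C3 and C6. They can be traced in the starting structure `F[B-:2](F)([CH2:7][CH:3]=[CH2:6])[N+:4](CC1OCCO1)=[CH2:1]`. Boron B2 carries two fluorines, the allyl group through C7, and N4. N4 is double bonded to the methylene carbon C1 and also carries a side chain that ends in a five-membered ring with two oxygens. Boron has the formal minus charge and nitrogen the formal plus.

The reaction as drawn is `F[B-:2](F)([CH2:7][CH:3]=[CH2:6])[N+:4](CC1OCCO1)=[CH2:1]>>F[B:2](F)[N:4](CC1OCCO1)[CH2:1][CH2:6][CH:3]=[CH2:7]`. Walk around the ring and the change can be read off. The alkene end C6 reaches across to C1, C6-C1 forms and C7-B2 breaks. C3-C7 rises to a double bond, while C6-C3 and N4-C1 each drop to a single bond. The allyl group now hangs on C1 by its other end, in `[CH2:7]=[CH:3][CH2:6][CH2:1][N:4](CC1OCCO1)[B:2](F)F`, and boron is left with three neighbours: two fluorines and N4.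

This list of bonds does not separate the two rival paths. Both start from the same structure, and both make and break the same bonds. They go by different names: the allyl shift over the chair and the allyl shift over the boat. At the saddle point of the chair path the six atoms lie roughly as in the chair form of cyclohexane, and at that of the boat path roughly as in its boat form.

A chemist looking at this wants three answers. How far have the bonds come at each saddle point? How high is each barrier from the shared start? And do the forming and breaking bonds move evenly on each path?

Bond changes are tracked with one convention: charges are IAO charges and bond orders are Wiberg bond orders in the IAO basis, at B3LYP-D3(BJ)/def2-SVP. Start with the boat path. On average the two forming and breaking bonds stand at 40% of their change in bond order at the transition state of the allyl shift over the boat path. Now the chair path: on average the two forming and breaking bonds stand at 33% of their change in bond order at the transition state of the allyl shift over the chair path.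

For the heights, the level is ωB97M-V/def2-TZVP//B3LYP-D3(BJ)/def2-SVP in the gas phase, the energies are given in electronic energy and a barrier is counted from the reactant at its lowest located minimum, unless something else is named. On the barriers themselves, from the allyl shift over the chair path to the allyl shift over the boat path the barrier in electronic energy above the reactant at its lowest located minimum at ωB97M-V/def2-TZVP//B3LYP-D3(BJ)/def2-SVP in the gas phase goes up by 5.2 kcal/mol, from 10.7 kcal/mol to 15.9 kcal/mol. The allyl shift over the chair path is favoured over the allyl shift over the boat path, of the paths computed. Next, the product side: the reaction energy in electronic energy between the reactant and the product, each at its lowest located minimum at ωB97M-V/def2-TZVP//B3LYP-D3(BJ)/def2-SVP in the gas phase on the allyl shift over the chair path, -24.5 kcal/mol, and that on the allyl shift over the boat path, -25.3 kcal/mol, are about the same.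

What separates the two saddle points? Take the evenness of the bond changes. The synchronicity at the transition state of the allyl shift over the boat path, 0.96, is larger than that at the transition state of the allyl shift over the chair path, 0.82. For the boat, at the transition state of the allyl shift over the boat path, C6-C1 and C7-B2 are about equally far along. Then the place of each saddle point along its path: the transition state of the allyl shift over the chair path is early, while the transition state of the allyl shift over the boat path is central. Do the ring atoms differ in charge? The two paths are about the same in the charge on C6, the charge on C7, the charge on B2 and the charge on C1, all at the transition state. A last check on the barriers: the barrier in electronic energy above the reactant at its lowest located minimum at B3LYP-D3(BJ)/def2-SVP in the gas phase on the allyl shift over the chair path, 5.5 kcal/mol, is lower than that on the allyl shift over the boat path, 11.2 kcal/mol.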